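`F[C:7]([CH:2]=[CH2:5])=[CH2:6].O=C1NC(=O)[CH:8]=[CH:3]1`

At the saddle point the reacting atoms C5, C2, C7, C6, C8 and C3 form a ring of six, and the approach is endo. The diene `F[C:7]([CH:2]=[CH2:5])=[CH2:6]` carries its fluorine on C7, an inner carbon, and ends in the two methylene carbons C5 and C6. The partner `O=C1NC(=O)[CH:8]=[CH:3]1` offers the ring double bond C3-C8, which lies between two carbonyl groups. Reading across to `O=C1NC(=O)[C@@H:8]2[CH2:6][C:7](F)=[CH:2][CH2:5][C@H:3]12`, the bonds C5-C3 and C6-C8 form. C5-C2 and C7-C6 each drop to a single bond, as does C3-C8, while C2-C7 rises to a double bond that still bears the fluorine. The whole step is `F[C:7]([CH:2]=[CH2:5])=[CH2:6].O=C1NC(=O)[CH:8]=[CH:3]1>>O=C1NC(=O)[C@@H:8]2[CH2:6][C:7](F)=[CH:2][CH2:5][C@H:3]12`.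

The saddle point and the minima on both sides were optimised at B3LYP-D3(BJ)/def2-SVP in the gas phase, and every other level discussed below is a single point on those structures. How high is the barrier at the geometry's own level? What does each of the other levels give for it, and how large is each shift?

A convention is needed at this point: barriers are counted from the separated molecules; unless something else is named they are given in electronic energy, in the gas phase, at B3LYP-D3(BJ)/def2-SVP. For the barriers themselves, keeping the structures of the saddle point and of the minima on both sides as B3LYP-D3(BJ)/def2-SVP gave them, the barrier in electronic energy above the separated molecules in the gas phase is 7.5 kcal/mol at B3LYP-D3(BJ)/def2-SVP, 18.2 kcal/mol at B3LYP/def2-SVP, 7.2 kcal/mol at B3LYP-D3(BJ)/6-31G(d), 13.3 kcal/mol at M06-2X/def2-TZVP, 5.7 kcal/mol at PBE0-D3(BJ)/def2-SVP and 8.6 kcal/mol at PBE0-D3(BJ)/def2-TZVP.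

The reaction energies form a separate set. The geometry's own level yields a reaction energy of -48.9 kcal/mol in electronic energy between the separate, relaxed molecules of the two sides at B3LYP-D3(BJ)/def2-SVP in the gas phase. The single points then supply a reaction energy of -40.4 kcal/mol in electronic energy between the separate, relaxed molecules of the two sides at B3LYP/def2-SVP//B3LYP-D3(BJ)/def2-SVP in the gas phase and a reaction energy of -48.0 kcal/mol in electronic energy between the separate, relaxed molecules of the two sides at B3LYP-D3(BJ)/6-31G(d)//B3LYP-D3(BJ)/def2-SVP in the gas phase. Next in the series stands a reaction energy of -46.9 kcal/mol in electronic energy between the separate, relaxed molecules of the two sides at M06-2X/def2-TZVP//B3LYP-D3(BJ)/def2-SVP in the gas phase. The two remaining levels return a reaction energy of -59.2 kcal/mol in electronic energy between the separate, relaxed molecules of the two sides at PBE0-D3(BJ)/def2-SVP//B3LYP-D3(BJ)/def2-SVP in the gas phase and a reaction energy of -52.3 kcal/mol in electronic energy between the separate, relaxed molecules of the two sides at PBE0-D3(BJ)/def2-TZVP//B3LYP-D3(BJ)/def2-SVP in the gas phase.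

The shifts of the barrier are taken in the same order of levels. In electronic energy in the gas phase, the change from B3LYP-D3(BJ)/def2-SVP to B3LYP/def2-SVP//B3LYP-D3(BJ)/def2-SVP raises the barrier, counted from the separated molecules, by 10.7 kcal/mol. In electronic energy in the gas phase, the change from B3LYP-D3(BJ)/def2-SVP to B3LYP-D3(BJ)/6-31G(d)//B3LYP-D3(BJ)/def2-SVP moves the barrier, counted from the separated molecules, by 0.3 kcal/mol, which counts as about the same. In electronic energy in the gas phase, the change from B3LYP-D3(BJ)/def2-SVP to M06-2X/def2-TZVP//B3LYP-D3(BJ)/def2-SVP raises the barrier, counted from the separated molecules, by 5.8 kcal/mol. In electronic energy in the gas phase, the change from B3LYP-D3(BJ)/def2-SVP to PBE0-D3(BJ)/def2-SVP//B3LYP-D3(BJ)/def2-SVP lowers the barrier, counted from the separated molecules, by 1.8 kcal/mol. In electronic energy in the gas phase, the change from B3LYP-D3(BJ)/def2-SVP to PBE0-D3(BJ)/def2-TZVP//B3LYP-D3(BJ)/def2-SVP raises the barrier, counted from the separated molecules, by 1.1 kcal/mol.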